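A: Start with the drawing: `CC/[N:6]=[C:5](\C)[CH-:9][N+:8]#[C:1]c1cccc(F)c1>>CC[n:6]1[c:5](C)[cH:9][n:8][c:1]1-c1cccc(F)c1`. An ethyl group sits on N6, a methyl group on C5 and a fluorinated phenyl ring on C1. C9 stands between C5 and N8, carries one hydrogen and bears the formal negative charge, while N8 bears the formal positive charge. N6 and C5 are joined by a double bond, N8 and C1 by a triple bond, and C5 and C9 by a single bond.

B: And what kind of step is this?

A: As drawn, from left to right, this step is a ring closure of a C-imidoyl nitrile ylide to an imidazole.

B: Which bonds have to form or break as drawn?

A: One bond forms, C1-N6, and it closes a ring. No bond breaks as drawn. The product is drawn with a five-membered ring.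

B: So N6 and C1 have to meet. How far apart do they stand at the transition state?

A: The optimised structure there has a C1-N6 distance of 2.78 Å at the transition state, next to a C1-N6 distance of 1.39 Å at the product end of the path.

B: Is that a proper saddle point, with one mode along the path?

A: It has a single imaginary frequency of 67i cm-1. For the bonding, the charges are IAO charges and the bond orders are of Wiberg's kind, in the IAO basis, at B3LYP-D3(BJ)/def2-SVP.

B: Then how far has C1-N6 come?

A: C1-N6 has made 4% of its change in bond order at the transition state. The saddle point shows C1-N6 with a bond order of 0.11.

B: And the other bonds of the ring, C9-C5, C1-N8 and C5-N6?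

A: At the same point the calculation has C9-C5 with a bond order of 1.16, C1-N8 with a bond order of 2.21 and C5-N6 with a bond order of 1.70.

B: Where does that place the transition state between the two ends?

A: The saddle point is early.

B: What happens to the charges on the two atoms that are joining, on the way from the reactant to the saddle point?

A: The carbon goes from a charge of 0.04 e on C1 at the reactant end of the path to a charge of 0.17 e on C1 at the transition state. For the nitrogen, the pair is a charge of -0.34 e on N6 at the reactant end of the path and a charge of -0.37 e on N6 at the transition state.

B: How high is the barrier, then?

A: For the energies, the level is ωB97X-D/def2-TZVP//B3LYP-D3(BJ)/def2-SVP in the gas phase, the energies are given in electronic energy and a barrier is counted from the minimum at the reactant end of the path, unless something else is named. With the saddle point and the minima on both sides kept as optimised at B3LYP-D3(BJ)/def2-SVP, the barrier in electronic energy above the minimum at the reactant end of the path in the gas phase comes to 1.1 kcal/mol at B3LYP-D3(BJ)/def2-SVP, 1.7 kcal/mol at B3LYP-D3(BJ)/6-31G(d), 0.7 kcal/mol at PBE0-D3(BJ)/def2-TZVP, 2.0 kcal/mol at ωB97M-V/def2-TZVP and 2.0 kcal/mol at ωB97X-D/def2-TZVP.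

B: Does a continuum medium move that barrier?

A: Going from the gas phase to the SMD (solvation model based on density) continuum model of acetonitrile at B3LYP-D3(BJ)/def2-SVP, in electronic energy, moves the barrier, counted from the reactant at its lowest located minimum, by 0.7 kcal/mol: the two values count as about the same.

B: And where does the step end?

A: The calculation closes the step with a reaction energy of -66.5 kcal/mol between the minima at the two ends of the path, in electronic energy at ωB97X-D/def2-TZVP//B3LYP-D3(BJ)/def2-SVP in the gas phase.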